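One group is swapped and nothing else: the benzene ring of `[O:7]=[C:5]1[CH:6]=[C:10](c2ccccc2OC(F)(F)F)[O:1][C:2]1=[O:9]` carries a trifluoromethoxy group, and the benzene ring of `[O:7]=[C:5]1[CH:6]=[C:10](c2ccccc2C2OCCO2)[O:1][C:2]1=[O:9]` carries a 1,3-dioxolan-2-yl group in the same place. The rest of each molecule is a five-membered ring of O1, C2, C5, C6 and C10, with the benzene ring hanging on C10. C2 carries O9, C5 carries O7, and C2 and C5 are bonded to each other. The swapped group stands on the benzene carbon next to the one bonded to C10. It therefore sits on no reacting atom and next to none: it is further off.

The step opens the ring and throws out carbon monoxide. O1-C2 breaks and C2-C5 breaks, and C2 leaves with O9. What stays behind is the open chain, `[O:7]=[C:5]=[CH:6][C:10](=[O:1])c1ccccc1OC(F)(F)F` in the one case and `[O:7]=[C:5]=[CH:6][C:10](=[O:1])c1ccccc1C1OCCO1` in the other. In that chain O1-C10 rises to a double bond, C6-C10 drops to a single bond and C5-C6 rises to a double bond, while in the carbon monoxide C2-O9 rises to a triple bond.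

Does a group this far from the reacting atoms touch the barrier at all? If it does, in which direction, and by how much? Does it shift the balance between the two breaking bonds?

Now the calculation. Energies are given in electronic energy at ωB97M-V/def2-TZVP//B3LYP-D3(BJ)/def2-SVP in the gas phase, unless something else is named, and a barrier is counted from the reactant at its lowest located minimum. For this pair, in the computed structures, going from the 1,3-dioxolan-2-yl member to the trifluoromethoxy member lowers the barrier in electronic energy above the reactant at its lowest located minimum at ωB97M-V/def2-TZVP//B3LYP-D3(BJ)/def2-SVP in the gas phase by 1.2 kcal/mol, from 29.1 kcal/mol to 27.9 kcal/mol.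

Next comes the transition state of each member, one bond at a time. By bond order is meant the Wiberg bond order in the IAO basis, at B3LYP-D3(BJ)/def2-SVP. O1 is bonded to C10, the carbon that bears the benzene ring. How does O1-C2 stand against C2-C5? O1-C2 is further along than C2-C5 at the transition state of the trifluoromethoxy member. Turning to the other group, at the transition state of the 1,3-dioxolan-2-yl member, C2-C5 is less advanced than O1-C2.

How much of each bond's change has been made, and how evenly do the two bonds go? The two members are about the same in the mean share of their change in bond order that the two breaking bonds have made, the share of its change in bond order that O1-C2 has made, the share of its change in bond order that C2-C5 has made and the synchronicity, all at the transition state. Where on the path does the saddle point stand? The transition state is late in both members.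

The step ends with two separate molecules, the open chain and carbon monoxide. Where does each member end up? The reaction energy in electronic energy between the separate, relaxed molecules of the two sides at ωB97M-V/def2-TZVP//B3LYP-D3(BJ)/def2-SVP in the gas phase for the 1,3-dioxolan-2-yl member, 14.4 kcal/mol, is higher than that for the trifluoromethoxy member, 13.2 kcal/mol.

The two barriers can be read once more, on the energies of the geometry optimisation itself: the barrier in electronic energy above the reactant at its lowest located minimum at B3LYP-D3(BJ)/def2-SVP in the gas phase for the trifluoromethoxy member, 28.8 kcal/mol, is lower than that for the 1,3-dioxolan-2-yl member, 29.9 kcal/mol.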